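`C[Si](C)(C)CC[S:6][O:4][CH2:7][C:1]#[CH:5]`

A: On sulfur S6 sits a trimethylsilylethyl chain, and next to it O4 carries a propargyl group, as drawn in `C[Si](C)(C)CC[S:6][O:4][CH2:7][C:1]#[CH:5]>>C[Si](C)(C)CC[S@:6]([CH:5]=[C:1]=[CH2:7])=[O:4]`.

B: Which bonds must change?

A: C5-S6 forms and C7-O4 breaks in the same step. C1-C7 and O4-S6 rise to double bonds, and the triple bond C5-C1 becomes a double bond. At the transition state the reacting atoms form a ring of five atoms.

B: What kind of step is that?

A: As drawn, from left to right, this step is a [2,3]-sigmatropic rearrangement of a propargylic sulfenate to an allenyl sulfoxide.

B: What would one expect from the structures alone?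

A: The forecaster reasoned that sulfur is soft and nucleophilic and that the sulfur-oxygen single bond is weak. It expected a well-organized cyclic transition state and a low barrier. The forecaster expected the linear alkyne carbon to raise that barrier only slightly.

B: And the energy of the whole step?

A: The forecaster argued that a sulfoxide with its strong polar sulfur-oxygen bond should be considerably more stable than a sulfenate. It expected the change of alkyne into allene to cost only a little back. It expected a strongly downhill step.

B: How high is the climb, then?

A: Barriers are counted from the reactant at its lowest located minimum; unless something else is named they are given in electronic energy, in the gas phase, at ωB97M-V/def2-TZVP//B3LYP-D3(BJ)/def2-SVP. The calculation finds a barrier in electronic energy above the reactant at its lowest located minimum at ωB97M-V/def2-TZVP//B3LYP-D3(BJ)/def2-SVP in the gas phase that comes to 22.9 kcal/mol. The blind forecast of 10.0 kcal/mol for the barrier in electronic energy above the reactant at its lowest located minimum at ωB97M-V/def2-TZVP//B3LYP-D3(BJ)/def2-SVP in the gas phase lies 12.9 kcal/mol under the calculated value.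

B: And the other kinds of energy?

A: Zero-point energy comes in next, with a barrier in electronic energy with zero-point energy above the reactant at its lowest located minimum at ωB97M-V/def2-TZVP//B3LYP-D3(BJ)/def2-SVP in the gas phase that comes to 21.5 kcal/mol. Enthalpy brings a barrier in enthalpy above the reactant at its lowest located minimum at ωB97M-V/def2-TZVP//B3LYP-D3(BJ)/def2-SVP in the gas phase that comes to 21.2 kcal/mol.

B: What is the free energy of activation?

A: It is the gap in Gibbs free energy between the saddle point and the reactant. The harmonic treatment gives a barrier in free energy (harmonic, 1 atm) above the reactant at its lowest located minimum at ωB97M-V/def2-TZVP//B3LYP-D3(BJ)/def2-SVP in the gas phase that comes to 22.1 kcal/mol. Going from electronic energy to free energy (harmonic, 1 atm) at B3LYP-D3(BJ)/def2-SVP in the gas phase moves the barrier, counted from the reactant at its lowest located minimum, by 0.8 kcal/mol, which counts as about the same.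

B: And the low modes?

A: The treatment after Grimme gives a barrier in free energy (low modes after Grimme, 1 atm) above the reactant at its lowest located minimum at ωB97M-V/def2-TZVP//B3LYP-D3(BJ)/def2-SVP in the gas phase that comes to 21.8 kcal/mol.

B: The standard state?

A: The harmonic route there gives a barrier in free energy (harmonic, 1 M) above the reactant at its lowest located minimum at ωB97M-V/def2-TZVP//B3LYP-D3(BJ)/def2-SVP in the gas phase that comes to 22.1 kcal/mol. The route after Grimme gives a barrier in free energy (low modes after Grimme, 1 M) above the reactant at its lowest located minimum at ωB97M-V/def2-TZVP//B3LYP-D3(BJ)/def2-SVP in the gas phase that comes to 21.8 kcal/mol.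

B: From where is all this counted?

A: So far, from the reactant at its lowest located minimum. The end of the path offers a starting point of its own, with a barrier in electronic energy above the minimum at the reactant end of the path at ωB97M-V/def2-TZVP//B3LYP-D3(BJ)/def2-SVP in the gas phase that comes to 22.9 kcal/mol.

B: Where does the step lead?

A: The step shows a reaction energy in electronic energy between the minima at the two ends of the path at ωB97M-V/def2-TZVP//B3LYP-D3(BJ)/def2-SVP in the gas phase that comes to -4.5 kcal/mol. It also shows a reaction energy in electronic energy between the minima at the two ends of the path at B3LYP-D3(BJ)/def2-SVP in the gas phase that comes to 3.5 kcal/mol. It further shows a reaction energy in electronic energy between the separate, relaxed molecules of the two sides at ωB97M-V/def2-TZVP//B3LYP-D3(BJ)/def2-SVP in the gas phase that comes to -5.3 kcal/mol. The blind forecast of -18.0 kcal/mol for the reaction energy in electronic energy between the separate, relaxed molecules of the two sides at ωB97M-V/def2-TZVP//B3LYP-D3(BJ)/def2-SVP in the gas phase lies 12.7 kcal/mol under the calculated value.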